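I start with what is drawn. The first molecule is `Br[C:2]#[N+:4][O-:1]`. Bromine sits on C2. C2 is triply bonded to N4, N4 carries the formal positive charge, and O1 at the end carries the negative one. The other molecule is `COC[CH:9]=[CH2:3]`. C3 is an unsubstituted methylene end. C9 bears one hydrogen and the methoxymethyl group.

Now the product, `COC[C@H:9]1[O:1][N:4]=[C:2](Br)[CH2:3]1`. I trace its ring: C9, O1, N4, C2, C3 and back to C9. Five atoms. Bromine is still on C2, the methoxymethyl group is still on C9, and C9 is now a stereocentre next to the ring oxygen.

I list the bonds. C2-C3 forms. O1-C9 forms. C2-N4 drops to a double bond. C3-C9 drops to a single bond. O1-N4 is drawn single on both sides, and I leave it there. At the transition state the reacting atoms form a ring of five atoms.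

My questions are these. Where do the atoms stand at the reactant end of the path, and what is the energy there? Where on the path does the transition state lie? How high is it? Do the bonds change in one go or in separate phases? Where does each of the two new bonds reach the midpoint of its change? What does the product end look like?

I need conventions to read anything. For the energies, energies are given in electronic energy at B3LYP-D3(BJ)/def2-SVP in the gas phase, unless something else is named, and a barrier is counted from the complex of the two partners. For the electronic bookkeeping, the bond orders are of Wiberg's kind, in the IAO basis and the charges are IAO charges.

I go to the reactant end and look at the two gaps that must close, from the bromine-bearing carbon to the methylene end and from the oxygen to the substituted carbon. In the calculation, at 1% of the stretch of the path in which the bonds change the electronic energy at B3LYP-D3(BJ)/def2-SVP in the gas phase is 5.6 kcal/mol above the complex of the two partners, with C2-C3 at 2.62 Å (bond order 0.06), O1-C9 at 2.66 Å (0.05).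

Next I look for the top of the path. The transition state comes at 28% of the stretch of the path in which the bonds change. I want that placed against the bond changes, and judged by how far the bond changes have come, the transition state is early.

Now the height. The computed path has a 9.2 kcal/mol barrier in electronic energy above the complex of the two partners at B3LYP-D3(BJ)/def2-SVP in the gas phase. On the same geometries, the second level gives a 12.4 kcal/mol barrier in electronic energy above the complex of the two partners at ωB97M-V/def2-TZVP//B3LYP-D3(BJ)/def2-SVP in the gas phase.

Then the form of the path beyond the top. Along the path the bonds change in one stage.

I take the two new bonds one at a time. C2-C3 reaches half of its change at 45% of the stretch of the path in which the bonds change. For the other one, O1-C9 reaches half of its change at 55% of that stretch.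

What remains is the product end. I look at the same two contacts, now sides of the ring. There, at 100% of the stretch of the path in which the bonds change the electronic energy at B3LYP-D3(BJ)/def2-SVP in the gas phase is 37.4 kcal/mol below the complex of the two partners, with C2-C3 at 1.54 Å (bond order 0.98), O1-C9 at 1.63 Å (0.83).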